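`Oc1ccc(/[C:6]([CH:11]=[CH2:7])=[CH:8]/[CH:2]=[CH:4]\[CH3:9])cc1>>Oc1ccc([C:6](=[CH:11]/[CH3:7])/[CH:8]=[CH:2]\[CH:4]=[CH2:9])cc1`

`C[Si](C)(C)O/[C:6]([CH:11]=[CH2:7])=[CH:8]/[CH:2]=[CH:4]\[CH3:9]>>C[Si](C)(C)O[C:6](=[CH:11]/[CH3:7])/[CH:8]=[CH:2]\[CH:4]=[CH2:9]`

The two reactions drawn here belong to one class: read from left to right, each is a [1,7]-sigmatropic hydrogen shift.

The 4-hydroxyphenyl member and the trimethylsiloxy member share one open chain of seven carbons, running C7, C11, C6, C8, C2, C4, C9. In each reactant this chain is a conjugated triene with double bonds at C11-C7, C8-C6 and C4-C2; C7 is a terminal methylene carbon and C9 a terminal methyl carbon. H9, one of the three hydrogens on C9, passes from one end of the chain to the other: the H9-C9 bond breaks and the H9-C7 bond forms. In the same step, C9-C4, C2-C8 and C6-C11 each rise to a double bond, and C4-C2, C8-C6 and C11-C7 each drop to a single bond. The one group that differs stands on C6. In the 4-hydroxyphenyl member, C6 is bonded to a carbon of a benzene ring that bears a hydroxyl group at the para position. In the trimethylsiloxy member, C6 is bonded to an oxygen atom that carries a silicon atom with three methyl groups. C6 is neither end of the shift and is next to neither end: C11 lies between C6 and C7, and C8, C2 and C4 lie between C6 and C9. Each product is again a conjugated triene, with a methyl carbon at C7, a methylene carbon at C9 and the group still on C6.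

Both members' barriers are counted from the reactant at its lowest located minimum; the geometries come from B3LYP-D3(BJ)/def2-SVP for both levels; the kind of energy and the medium stay the same throughout: electronic energy, in the gas phase; which barrier is the lower is said only for gaps over 1.0 kcal/mol.

The barriers at B3LYP-D3(BJ)/def2-SVP are 21.8 kcal/mol for the 4-hydroxyphenyl member and 24.7 kcal/mol for the trimethylsiloxy member; between the two lies a gap of 2.9 kcal/mol, the 4-hydroxyphenyl member being the lower.

The 4-hydroxyphenyl member's barrier stands at 27.8 kcal/mol and the trimethylsiloxy member's at 30.8 kcal/mol at ωB97M-V/def2-TZVP; between the two lies a gap of 3.0 kcal/mol, the 4-hydroxyphenyl member being the lower.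

Going from B3LYP-D3(BJ)/def2-SVP to ωB97M-V/def2-TZVP, the barrier of the 4-hydroxyphenyl member moves by +6.0 kcal/mol, that of the trimethylsiloxy member by +6.1 kcal/mol; taken as the trimethylsiloxy member's barrier less the 4-hydroxyphenyl member's, the gap is +2.9 kcal/mol at B3LYP-D3(BJ)/def2-SVP and +3.0 kcal/mol at ωB97M-V/def2-TZVP, a move of 0.1 kcal/mol.

Over 164 counted pairs, made of 66 reactions of this class, barriers move by 6.2 kcal/mol in the median, gaps by 0.5 kcal/mol, each taken without its sign; in eight of ten pairs the gap moves by 0.8 kcal/mol at most; where the gap is called at B3LYP-D3(BJ)/def2-SVP, in 102 pairs, the order holds at ωB97M-V/def2-TZVP in 79, turns in none and is too close to call in 23; this pair is one of those counted.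

If a further pair of this class is in question, the gap at ωB97M-V/def2-TZVP is usually found within 0.8 kcal/mol of the gap at B3LYP-D3(BJ)/def2-SVP; a barrier by itself moves by 6.2 kcal/mol in the median, at least twice as far as a gap (0.5 kcal/mol); none of these numbers says how accurate either level is.

This pair's own move of the gap, 0.1 kcal/mol, lies within the 0.8 kcal/mol that covers eight cases of ten; the 4-hydroxyphenyl member has the lower barrier at B3LYP-D3(BJ)/def2-SVP and at ωB97M-V/def2-TZVP alike: the order holds.

How often such an estimate holds was counted on some computed cases of the class; for further cases it may hold less often.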